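Which bonds appear and which are lost, and between which labelled atoms, when the two molecules of `[CH:7]#[N+:9][S-:2].c1csc([CH:3]=[O:4])c1>>c1csc([C@H:3]2[CH:7]=[N:9][S:2][O:4]2)c1` become one? The reacting carbon C3 belongs to an aldehyde group and carries a hydrogen and a thiophene ring, attached through the ring carbon next to the ring sulfur; O4 is the terminal oxygen of that group. In the other molecule the reacting ends are C7, a terminal carbon with one hydrogen, and S2, a terminal sulfur, with N9 between them.

The step drawn here, read from left to right, is a 1,3-dipolar cycloaddition of a nitrile sulfide to a carbonyl group.

This way round is one of two ways in which these two partners could add; calculation alone does not settle which way such partners take in an experiment.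

The left side holds two separate molecules. One is a chain of three heavy atoms running from C7 through N9 to S2, drawn with a formal plus charge on N9 and a formal minus charge on S2. The other is the thiophene aldehyde. The right side holds one molecule, built on a five-membered ring of C3, C7, N9, S2 and O4, and it carries no formal charges. Two bonds are new: C7-C3 forms between the terminal carbon of the chain and the aldehyde carbon, and S2-O4 forms between the sulfur end of the chain and the aldehyde oxygen. No bond breaks outright: C3-O4 drops to a single bond, and C7-N9, a triple bond on the left, stands as a double bond on the right. C3 is a stereocentre in the product, drawn as one enantiomer.

In this class two molecules become one; a single level serves throughout, B3LYP-D3(BJ)/def2-SVP in the gas phase, for geometries and harmonic frequencies too; each reaction energy is the difference between the separate, relaxed molecules of the two sides: what the product side has, less what the reactant side has; free energies are for ideal gases at 298.15 K, each species at 1 atm.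

The correction of this step is +14.9 kcal/mol: its reaction energy is -11.7 kcal/mol in electronic energy and 3.2 kcal/mol in free energy.

Two molecules end as one, so free motion has turned into vibration: the entropy term alone comes to +12.3 kcal/mol; zero-point energy and thermal enthalpy make up the other +2.6 kcal/mol of the correction.

Across all classes, over 22,021 computed steps in which two molecules become one (none larger than 28 non-hydrogen atoms), the correction has a median of +18.1 kcal/mol, and four in five lie between +16.1 kcal/mol and +19.7 kcal/mol; where no class is known, add 18.1 kcal/mol to the electronic reaction energy and keep a margin of 2.0 kcal/mol. The margin is too narrow for some kinds of joining, though, whose correction is only about 15 kcal/mol.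

+17.1 kcal/mol is the median correction of 63 counted steps of this one class; four in five of them lie from +15.7 kcal/mol to +18.1 kcal/mol; this step lies under that range.

Knowing the class sharpens the estimate: add 17.1 kcal/mol to the electronic reaction energy of a further step to reach the one in free energy, margin 1.4 kcal/mol, that range's farthest reach from its median; the margins told here describe the correction's spread, not the reaction energy's accuracy.

The coarser rule, worked on this step, gives 6.4 kcal/mol where the calculation has 3.2 kcal/mol: 3.2 kcal/mol apart, outside the coarser rule's margin of 2.0 kcal/mol.

By the class's median, -11.7 kcal/mol plus 17.1 kcal/mol, the estimate for this step is 5.4 kcal/mol: a gap of 2.2 kcal/mol to the computed 3.2 kcal/mol, outside the class's margin of 1.4 kcal/mol; the nearer estimate is the class's. B3LYP-D3(BJ)/def2-SVP puts this step's electronic reaction energy too high: on the same geometries ωB97M-V/def2-TZVP gives -23.4 kcal/mol. In free energy that makes -8.5 kcal/mol, which is downhill, not uphill.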